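`c1coc(/[CH:3]=[CH:9]/[CH:2]=[CH2:6])c1.O=C[CH:1]=[CH2:8]`

On seeing the two structures, the forecaster thought of a furyl group that would push electron density into the four-carbon chain, and it reasoned that the aldehyde group would draw density out of the alkene of the other molecule. The forecaster reasoned that such a pairing should speed the addition. It reasoned further that the orientation asked about would pair the ends in the electronically mismatched way, so that part of this acceleration should be lost. The barrier was therefore expected to stand above that of the matched orientation and below that of a plain chain without such groups, and the forecaster thought that bringing two molecules into one would add a cost in free energy. For the geometry, the forecaster argued that C8 should be the more electrophilic carbon and that its new bond would be the tighter of the two, while the bond to C1 would stay longer. The forecaster pictured a transition state that should come early, with long forming bonds.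

What has to be fixed before any number is asked for? The names of the molecules: partner A is `[CH2:6]=[CH:2]/[CH:9]=[CH:3]/c1ccco1`, which bears C2, C3, C6 and C9, and partner B is `[CH2:8]=[CH:1]C=O`, which bears C1 and C8. As drawn, the reaction is `c1coc(/[CH:3]=[CH:9]/[CH:2]=[CH2:6])c1.O=C[CH:1]=[CH2:8]>>O=C[C@H:1]1[CH2:6][CH:2]=[CH:9][C@@H:3](c2ccco2)[CH2:8]1`. C6-C1 forms and C3-C8 forms, which closes a new ring of six carbon atoms in the product `O=C[C@H:1]1[CH2:6][CH:2]=[CH:9][C@@H:3](c2ccco2)[CH2:8]1`. C6-C2 drops to a single bond, C9-C3 drops to a single bond, C1-C8 drops to a single bond, and C2-C9 rises to a double bond. The saddle point on file is the endo one, with the aldehyde s-cis.

How far apart are the carbon atoms that are to be joined? The optimised saddle point has C6-C1 measuring 2.32 Å at the transition state. The forecast of 2.36 Å for C6-C1 was 0.04 Å too long, which counts as a hit. The other contact is next, and here the geometry shows C3-C8 measuring 2.14 Å. On this second distance, the forecast of 2.20 Å for C3-C8 was 0.06 Å too long, which counts as a hit.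

A distance alone does not say how much of a bond exists, and that needs a definition: by bond order is meant the Wiberg bond order in the IAO basis, by charge the IAO charge, at B3LYP-D3(BJ)/def2-SVP. With it, C6-C1 has made 32% of its change in bond order at the transition state, and C3-C8 has made 42% of its change in bond order. The two can be put into one figure: on average the two forming bonds stand at 37% of their change in bond order. As to where the saddle point lies along the path, the blind forecast that the transition state would be early holds: the transition state is early.

How high is it? An energy means nothing until its convention is stated: unless something else is named, an energy here is a free energy (harmonic, 1 atm) at ωB97M-V/def2-TZVP on geometries from B3LYP-D3(BJ)/def2-SVP in the gas phase, and a barrier is counted from the separated molecules. What does it cost to bend each molecule into shape, and what comes back? In the decomposition, the 21.1 kcal/mol of electronic energy to distort partner A, the 10.3 kcal/mol of electronic energy to distort partner B and the electronic interaction energy of -18.8 kcal/mol between them add up to the barrier of 12.6 kcal/mol in electronic energy above the separated molecules at B3LYP-D3(BJ)/def2-SVP in the gas phase. What remains to be asked is the height of the whole climb. For the climb the calculation finds a barrier in free energy (harmonic, 1 atm) above the separated molecules at ωB97M-V/def2-TZVP//B3LYP-D3(BJ)/def2-SVP in the gas phase that comes to 33.2 kcal/mol. Set against this value, the blind forecast of 27.0 kcal/mol for the barrier in free energy (harmonic, 1 atm) above the separated molecules at ωB97M-V/def2-TZVP//B3LYP-D3(BJ)/def2-SVP in the gas phase was 6.2 kcal/mol too low.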